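In `N=[C:2]=[N+:3]=[CH-:4].C=[CH2:6]>>[H]/N=[C:2](\[N:3]=[CH2:4])[CH:6]=C`, C2 carries a terminal nitrogen with one hydrogen, N3 stands next to C2, and C4 at the other end of the chain carries one hydrogen, while C6 of the partner molecule carries H6, a further hydrogen and a methylene end. What changes in this step is this: a carbon-carbon bond forms, a carbon-hydrogen bond forms, a carbon-hydrogen bond breaks and a carbon-nitrogen double bond becomes a single bond; the class of this step holds steps that start from two molecules, taken from a public data set and computed anew, that share one pattern of such changes with it. Membership goes by the changing bonds and by which of them share an atom, not by what else the molecules bear; the largest member has 9 non-hydrogen atoms. The chain molecule is open and has four heavy atoms, the terminal nitrogen, C2, N3 and C4, joined by three double bonds. N3 bears a formal positive charge and C4 a formal negative charge. The partner is ethene, with C6 as one of its two carbons. C6-H6 breaks and C4-H6 forms, which hands H6 from the ethene to the end of the chain. C2-C6 forms, which links the two molecules through carbon, and C2-N3 drops to a single bond. The product is drawn without formal charges. In it, C2 bears the terminal nitrogen, N3 and C6; C6 bears C2, one hydrogen and the methylene end of a vinyl group; and C4 is a methylene end doubly bonded to N3. Electronic energies in the gas phase, barriers from the separated molecules; both levels on geometries from B3LYP-D3(BJ)/def2-SVP. From M06-2X/def2-TZVP to ωB97M-V/def2-TZVP this step's barrier goes from 14.0 kcal/mol to 13.5 kcal/mol: by -0.5 kcal/mol. Among the 54 steps of its class computed alike the median move is -1.4 kcal/mol; between -2.1 kcal/mol and -0.5 kcal/mol lie eight of ten: this step lies at the upper edge of that span. For a next step of this class computed alike, add the class's median to its barrier at M06-2X/def2-TZVP and allow 0.9 kcal/mol either way for the barrier at ωB97M-V/def2-TZVP: of the steps counted, eight of ten or more bear that out. Left as it stands, this step's 14.0 kcal/mol at M06-2X/def2-TZVP lies 0.5 kcal/mol from its barrier at ωB97M-V/def2-TZVP; adding the median gives 12.6 kcal/mol and leaves 0.9 kcal/mol: within the allowance; here the barrier at M06-2X/def2-TZVP taken as it is lies nearer than the sum. This step belongs to the 54 steps counted.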